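Notes to self on this one, so I can recalibrate later. The forecaster could see the structures, the bonds that change, the level and the medium. It could see no number of the calculation: no energy, no length, no charge. The drawing: `[CH2:4]=[NH+:3][CH2-:6].N#Cc1cccc([C:8]#[CH:1])c1>>N#Cc1cccc([C:8]2=[CH:1][CH2:4][NH:3][CH2:6]2)c1`. The step drawn here, read from left to right, is a 1,3-dipolar cycloaddition of an azomethine ylide to an alkyne. Partner A is `[CH2:4]=[NH+:3][CH2-:6]`, which bears N3, C4 and C6, and partner B is `[CH:1]#[C:8]c1cccc(C#N)c1`, which bears C1 and C8.

Reading the drawing first. In partner A, C4 is double-bonded to N3, N3 carries the formal positive charge and C6 carries the formal negative one. In partner B the triple bond runs between C1, the terminal carbon with its hydrogen, and C8, which carries the aryl ring. The cyano group stands meta to the alkyne on that ring. Two bonds form, C4-C1 and C6-C8, and they close a five-membered ring of N3, C4, C1, C8 and C6. In the product C1-C8 is drawn as a double bond and C4-N3 as a single bond.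

Now the forecast, from those structures alone. The forecaster reasoned that unsubstituted partner A would be a high-lying, poorly stabilized species and so react easily. It reasoned that the cyano group would lower the alkyne orbitals somewhat and help the interaction between the filled orbital of partner A and the empty orbital of partner B. The meta position should keep that help limited, since it would prevent direct conjugation with C8. From this the forecaster inferred a figure for the barrier above the separated molecules. The forecaster also reasoned that a strongly exothermic step should have an early transition state. It expected the two forming bonds to differ in length at that point. The forecaster thought that terminal C1 with its hydrogen could accept charge as its bond formed, so C4-C1 should be the shorter one. C6 should approach C8 more slowly because of the aryl ring, which would leave C6-C8 the longer one. It guessed a figure for each length.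

On to the calculation, convention first: barriers are counted from the separated molecules; unless something else is named they are given in electronic energy, in the gas phase, at ωB97M-V/def2-TZVP//B3LYP-D3(BJ)/def2-SVP. How high is the saddle point? Starting from the complex of the two partners, the calculation has a 3.0 kcal/mol barrier in electronic energy above the complex of the two partners at ωB97M-V/def2-TZVP//B3LYP-D3(BJ)/def2-SVP in the gas phase. Starting from the separated molecules, the same saddle point comes out with a -0.5 kcal/mol barrier in electronic energy above the separated molecules at ωB97M-V/def2-TZVP//B3LYP-D3(BJ)/def2-SVP in the gas phase. The blind forecast of 10.0 kcal/mol for the barrier in electronic energy above the separated molecules at ωB97M-V/def2-TZVP//B3LYP-D3(BJ)/def2-SVP in the gas phase lies 10.5 kcal/mol over the calculated value. Counted from the separated molecules this barrier is negative: the two first bind to a complex 3.5 kcal/mol below them, and the saddle point still lies below where they started. For the whole step, the calculation has a reaction energy of -88.2 kcal/mol in electronic energy between the separate, relaxed molecules of the two sides at ωB97M-V/def2-TZVP//B3LYP-D3(BJ)/def2-SVP in the gas phase.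

What does the saddle point look like? It has a single imaginary frequency of 240i cm-1. C4-C1 makes up 71% of the stretching of the two forming bonds in the imaginary mode, and C6-C8 makes up 29% of the stretching of the two forming bonds in the imaginary mode. Along the path the bonds change in one stage. Now the lengths, one new bond at a time. The optimised structure has C4-C1 measuring 2.45 Å at the transition state, against C4-C1 measuring 1.50 Å at the product end of the path. The blind forecast of 2.25 Å for C4-C1 at the transition state is 0.20 Å shorter than the calculated value. The other new bond comes with C6-C8 measuring 2.67 Å, against C6-C8 measuring 1.52 Å at the product end of the path. The blind forecast of 2.45 Å for C6-C8 at the transition state is 0.22 Å shorter than the calculated value.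

Next, the two partners and what passes between them. For the frontier orbitals, the gap from the HOMO of partner B to the LUMO of partner A at B3LYP-D3(BJ)/def2-SVP, 7.2 eV, is larger than the gap from the HOMO of partner A to the LUMO of partner B at B3LYP-D3(BJ)/def2-SVP, 2.4 eV. Reaching the saddle point costs each partner some distortion: the electronic distortion energy of partner A at B3LYP-D3(BJ)/def2-SVP in the gas phase, 3.4 kcal/mol, and that of partner B, 4.2 kcal/mol, are about the same. Against that cost stands an electronic interaction energy of -11.0 kcal/mol between the two distorted partners at the transition state at B3LYP-D3(BJ)/def2-SVP in the gas phase.

Charges and bond orders need their convention too: charges are IAO charges and bond orders are Wiberg bond orders in the IAO basis, at B3LYP-D3(BJ)/def2-SVP. Partner A has given up 0.18 e of charge at the transition state, and partner B has taken up 0.18 e of charge at the transition state. At the ends of partner A, C4 opens with a charge of -0.37 e on C4 at the reactant end of the path and reaches a charge of -0.30 e on C4 at the transition state. C6 opens with a charge of -0.35 e on C6 at the reactant end of the path and reaches a charge of -0.29 e on C6 at the transition state.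

For the new bonds, the bond order of C4-C1 at the transition state, 0.22, is larger than that of C6-C8, 0.14. Of the bonds already in place, the saddle point has a C4-N3 bond order of 1.34 at the transition state and an N3-C6 bond order of 1.40, along with a C1-C8 bond order of 2.61.

Last question: how far have the new bonds come? C4-C1 has made 18% of its change in bond order, and C6-C8 has made 11% of its change in bond order. The two forming bonds have made 15% of their change in bond order on average. The blind forecast that the transition state would be early holds: the saddle point is early.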